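The bonds to make in `C=CC[N+:2](=[CH2:4])[O-:8].C[C:9](C(F)(F)F)=[CH2:5]>>C=CC[N:2]1[CH2:4][CH2:5][C@:9](C)(C(F)(F)F)[O:8]1` are C4-C5 and O8-C9, and the double bonds to give up are C4-N2 and C5-C9. The step drawn here, read from left to right, is a 1,3-dipolar cycloaddition of a nitrone to an alkene.

I start with the nitrone `C=CC[N+:2](=[CH2:4])[O-:8]`. N2 carries a formal positive charge and has three neighbours: the methylene carbon C4, joined by a double bond; O8, joined by a single bond and carrying the formal negative charge; and an allyl group, joined by a single bond. O8 has no other substituent. The allyl group keeps its own carbon-carbon double bond on both sides of the equation, and none of its atoms carries a label in the reaction.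

The alkene `[CH2:5]=[C:9](C)C(F)(F)F` has both of its groups on the same carbon. C5 is a bare methylene end, and C9 bears a methyl group and a trifluoromethyl group.

Now the connections. C4-C5 forms between two methylene carbons. O8-C9 forms between the oxygen and the carbon that bears both groups. C4-N2 drops to a single bond, and C5-C9 drops to a single bond. N2-O8 is drawn as a single bond on both sides of the equation.

The product `C=CC[N:2]1[CH2:4][CH2:5][C@:9](C)(C(F)(F)F)[O:8]1` contains a five-membered ring, which runs N2, C4, C5, C9, O8 and back to N2. The formal charges are gone, and N2 and O8 are both neutral as drawn. N2 still carries the allyl group. C4 and C5 are neighbouring methylene groups in the ring. C9 now holds four different substituents, namely O8, C5, the methyl group and the trifluoromethyl group, and the product is drawn with one configuration at this stereocentre.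

The equation shows one step, with no intermediate drawn, and both new bonds form in the same step. At the saddle point the reacting atoms form a ring of five atoms, and the shape is exo. Endo and exo go by the alkene's methyl group here, and not by its trifluoromethyl group.

Counted from the complex of the two partners, the energies are electronic, at B3LYP-D3(BJ)/def2-SVP in the gas phase; how far a bond has come is measured by the share made of its change in Wiberg bond order from end to end of the path. The step has a barrier of 11.4 kcal/mol and a reaction energy of -26.2 kcal/mol. The saddle point has C4-C5 at 2.15 Å (bond order 0.41) and O8-C9 at 2.17 Å (bond order 0.29). At the saddle point the two forming bonds have come 36% of their way on the mean; its class, 415 steps computed alike, has a median of 39%, with eight of ten from 30% to 42%: this step lies inside that span. Up to a reaction energy of -20.9 kcal/mol, their median, these steps make up the more downhill half, with saddle points at a median of 37%; the other half at 41%: in this class the bonds have come less far at the saddle points of the more downhill steps; this step is of the more downhill half. Three classes, computed alike and ordered by their median reaction energies, each with that median and, behind it, the median of how far the bonds have come at its saddle points: a 1,3-dipolar cycloaddition of an azomethine imine to an alkene, 120 steps: -37.5 kcal/mol, 31%; this step's class, 415 steps: -20.9 kcal/mol, 39%; a 1,3-dipolar cycloaddition of nitrous oxide to an alkene, 71 steps: +0.9 kcal/mol, 42%. Within 9 points of the median of this step's class: there lie eight of ten or more of its steps, and so much a next step of the class has to allow for; less far the more downhill that next step is. At the more reliable ωB97M-V/def2-TZVP the median reaction energy for the 1,3-dipolar cycloaddition of nitrous oxide to an alkene would be about -5 kcal/mol in place of +0.9 kcal/mol, so over half of the steps counted for it are downhill, not uphill.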